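At what point of its path does the saddle point of the step `COc1ccccc1[C:1]1=[CH:9][CH2:8]C[CH2:6]1>>COc1ccccc1[C:1]1=[CH:6]C[CH:8]=[CH:9]1.[H][H]` lie, and where does that place the step among others of its class?

One bond has to form, H8-H6, and two have to break, H8-C8 and C6-H6. The step drawn here, read from left to right, is a loss of dihydrogen from a five-membered ring (a 1,4-elimination across the ring).

The reactant, `COc1ccccc1[C:1]1=[CH:9][CH2:8]C[CH2:6]1`, is a cyclopentene that carries an aryl group. Read round the five-membered ring, its atoms are C1, C9, C8, an unlabelled methylene carbon, C6, and then C1 again. The ring double bond is drawn at C9-C1. C8 and C6 are the two methylene carbons on either side of the unlabelled one, and each carries two hydrogens: H8 is one of the pair on C8, and H6 is one of the pair on C6. C8 is bonded to C9, and C6 is bonded to C1, so each hydrogen-bearing reacting carbon stands directly beside one end of the double bond.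

The substituent sits on C1. It is a benzene ring joined to C1 through one of its carbons, and the neighbouring carbon of that benzene ring carries a methoxy group, so the methoxy group stands ortho to the bond that links the two rings. C9 carries one hydrogen. The unlabelled methylene carbon lies between the two carbons that each give up a hydrogen, and it keeps both of its own hydrogens.

The products are `COc1ccccc1[C:1]1=[CH:6]C[CH:8]=[CH:9]1`, a cyclopentadiene, and `[H][H]`, dihydrogen, which contains H8 and H6. The five-membered ring stays intact, and C8 and C6 each keep one hydrogen. In the ring, C1-C6 rises to a double bond, C8-C9 rises to a double bond, and C9-C1 drops to a single bond. The diene therefore runs C6, C1, C9, C8, and the methoxy-bearing aryl group stays on C1, an inner carbon of that diene.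

Counted from the minimum at the reactant end of the path, the energies are electronic, at B3LYP-D3(BJ)/def2-SVP in the gas phase; how far a bond has come is measured by the share made of its change in Wiberg bond order from end to end of the path. The barrier comes to 60.4 kcal/mol, the reaction energy to +30.7 kcal/mol. The saddle point has H8-H6 at 0.99 Å (bond order 0.49), H8-C8 at 1.59 Å (bond order 0.38) and C6-H6 at 1.56 Å (bond order 0.40). There the three forming and breaking bonds have come 55% of their way on the mean; in its class, 189 steps computed alike, the median is 47% and eight of ten lie between 45% and 55%: this step lies at the upper edge of that span, within a point of its end. Cut in two at their median reaction energy, +10.5 kcal/mol, these steps part so: the less uphill half has its saddle points at a median of 45%, the other half at 48%: in this class the bonds have come less far at the saddle points of the less uphill steps; this step is of the more uphill half. Its class beside two others computed alike, in the order of their median reaction energies; each gives that median and the median of how far the bonds have come at the saddle points: an intramolecular Diels-Alder reaction, 342 steps: -36.4 kcal/mol, 35%; a 1,3-dipolar cycloaddition of a nitrile oxide to an imine, 49 steps: -33.2 kcal/mol, 24%; this step's class, 189 steps: +10.5 kcal/mol, 47%. On a next step of this step's class allow for 8 points to either side of the class's median: eight of ten or more of its steps lie within that; less far the less uphill that next step is.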